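`[RhH2+:3]<-1<-2(<-[OH:5]C)(<-[CH:6](=[CH2:1]2)C[O:4]c2c3c(c(Cl)cc2)CCN(C)CC3)<-[P:2](c2ccccc2)(CC[P:8]1(c1ccccc1)c1ccccc1)c1ccccc1`

Our organic partner is an aryl allyl ether: C1 and C6 form its terminal alkene, held side-on by Rh3, and C6 carries the methylene arm to O4, which joins a benzene ring bearing a chlorine and a fused ring with a methylated amine nitrogen. `[RhH2+:3]<-1<-2(<-[OH:5]C)(<-[CH:6](=[CH2:1]2)C[O:4]c2c3c(c(Cl)cc2)CCN(C)CC3)<-[P:2](c2ccccc2)(CC[P:8]1(c1ccccc1)c1ccccc1)c1ccccc1>>[RhH+:3]<-1(<-[P:8](c2ccccc2)(CC[P:2]1(c1ccccc1)c1ccccc1)c1ccccc1)(<-[OH:5]C)[C@H:6]([CH3:1])C[O:4]c1ccc(c2CCN(C)CCc12)Cl` Arrows mark ligand atoms that lend electrons to the metal, and neighbouring carbons with arrows are held side-on as one unit. As drawn, the step is an insertion of an alkene into one rhodium-hydrogen bond of a cationic dihydride. The ligands on Rh3 at the start include bis(diphenylphosphino)ethane and methanol; H3 and a second hydride complete the set on the metal, and H5 is the hydroxyl hydrogen of that methanol. The source of both energies and geometries is a neural network potential named OrbMol v2. The system bears one positive charge, with no counterion. One arrangement of the ligands was computed. At the start the alkene is already lined up with the bond from Rh3 to H3.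

The forecast came first, made from a note on the starting form, the drawing and the kind of step, with no number in hand. The forecaster took the cationic centre with its two hydrides to be electron-poor and saw that H3 had only a short way to travel to the terminal carbon C1. That left C6 on the metal as a secondary alkyl, and a four-centre shift of this sort was judged easy, with little reorganisation. The branched aryloxymethyl group and the phenyl rings of the diphosphine, pressing on C6, were thought to add a little to the climb. On the energy side, the forecaster weighed the new carbon-hydrogen and metal-carbon bonds against the lost metal-hydrogen bond and alkene pi bond, and judged the gain limited, as the vacant site in the product was only partly repaid by an agostic contact or by O4. The saddle point was placed fairly early, with H3 still firmly held by the metal.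

Now the calculation. OrbMol v2 imitates ωB97M-V/def2-TZVPD, and a small network trained at that level on like steps corrected its electronic energies. C1-H3 forms while Rh3-H3 and Rh3-C1 turn into an agostic contact. Values are gas-phase electronic energy, counted from the starting form. The starting form faces a climb of 2.7 kcal/mol to the saddle point. One starting conformer underlies the barrier. The forecast of 8.0 kcal/mol for the barrier was 5.3 kcal/mol too high. The second minimum faces a barrier that comes to 5.3 kcal/mol for the way back. One barrier of the step, forward or back, lies near the method's error. The second minimum sits 2.6 kcal/mol below the first. For the end minus the start the forecast came to -7.0 kcal/mol, 4.4 kcal/mol too low. Electronic energies hold no zero-point energy, while a hydrogen moves in this step.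

Next come the lengths around the metal. Before the step Rh3-H3 is 1.58 Å, at the saddle point 1.61 Å, after the step 1.83 Å. The guess for Rh3-H3 at the saddle point, 1.69 Å, proved 0.08 Å too long. Rh3-C1 is 2.26 Å before the step, 2.23 Å in the transition state and 2.31 Å after the step. At the transition state the angle Rh3-H3-C1 comes to about 85°; it is 71° before the step and 97° after the step. In the end drawing, C6 sits on Rh3 as an alkyl carbon and C1 has become a methyl group. Rh3-C6 is 2.16 Å at the saddle point and 2.08 Å after the step. C6-C1 is 1.38 Å before the step, 1.42 Å in the transition structure and 1.50 Å after the step. After the step C1-H3 is 1.19 Å. At the end H3 and C1 are held by Rh3 in an agostic contact, which the drawing does not show. The saddle-point length of C1-H3 is left out, as the method fixes it less well. On the chelate, before the step Rh3-P2 is 2.38 Å, at the transition state 2.33 Å, after the step 2.24 Å. Rh3-P8 passes from 2.27 Å through 2.31 Å at the saddle to 2.36 Å. At the saddle point the contact H5···O4 measures 1.8 Å; it is 1.8 Å before the step and 1.7 Å after the step. The remaining steps of the cycle were not calculated.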